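What happens to the bonds in `C[S@@:7]([CH2:5][C:2](C1CCC1)=[CH2:3])=[O:6]>>C[S:7][O:6][CH2:3][C:2](C1CCC1)=[CH2:5]`, and what can I carry from its barrier to a further step of the same class?

As drawn, from left to right, this step is a [2,3]-sigmatropic rearrangement of an allylic sulfoxide or selenoxide (the Mislow-Evans type).

Start at the sulfur. S7 carries a methyl group, the oxygen O6, drawn with a double bond, and the methylene carbon C5, and the reactant is drawn with a defined configuration at S7. C5 is joined to C2, which bears a cyclobutyl group and no hydrogen. C2 is also double-bonded to C3, a methylene end. The reactant is an allylic sulfoxide; the product is a sulfenate ester, drawn with no stereocentre at S7. Now the bonds. C3-O6 forms, and C5-S7 breaks. S7-O6 drops to a single bond, C3-C2 drops to a single bond, and C2-C5 rises to a double bond. At the saddle point the reacting atoms form a ring of five atoms: C3, C2, C5, S7 and O6.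

Barriers are told in electronic energy, at B3LYP-D3(BJ)/def2-SVP; the geometries are those optimised in the gas phase, and a solvent model enters by single-point energies on them; a barrier is counted from the reactant at its lowest located minimum. For this step a barrier of 16.5 kcal/mol in the gas phase stands beside one of 18.7 kcal/mol in a conductor-like polarizable continuum model of acetonitrile; that makes a shift of +2.2 kcal/mol. In the class as counted, 157 steps, the median shift of the barrier is +2.8 kcal/mol; eight of ten lie between +1.9 kcal/mol and +3.4 kcal/mol; this step, itself counted, lies within that span. Turning to a further step of this class, to get the barrier in the conductor-like model of acetonitrile, add 2.8 kcal/mol to the one in the gas phase; the margin that goes with the estimate is 0.9 kcal/mol (so far does the span reach from its median); no error of a continuum model is in that margin, only the spread of the shift. This step's barrier by the rule is 16.5 kcal/mol plus 2.8 kcal/mol, which is 19.3 kcal/mol; the calculation in the conductor-like model of acetonitrile gives 18.7 kcal/mol, so that 0.6 kcal/mol lies between the two, inside the margin; with nothing added the gap would be 2.2 kcal/mol. This step's gas-phase barrier is better taken from ωB97M-V/def2-TZVP, which on the same geometries gives 29.6 kcal/mol.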